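Notes on this one. What the forecaster could see: the drawn structures, the bonds that change, the level and the medium. What it could not see: any number of the calculation.

The reaction as drawn: `C=[C:7](C)[N:8](O)[N:3]=[O:9]>>C=[C:7](C)[O:9]/[N:3]=[N:8]/O`.

On the left, C7 carries a methylene end and a methyl group and is joined to N8. N8 bears a hydroxy group and is joined to N3, and N3 is double-bonded to O9. On the right, C7 keeps its methylene end and its methyl group but is joined to O9, O9 is joined to N3, and N3 is double-bonded to N8, which still bears the hydroxy group. So C7 changes partners: C7-O9 forms and N8-C7 breaks. N8-N3 rises to a double bond, and N3-O9 drops to a single bond. The reacting atoms C7, N8, N3 and O9 make up a ring of four atoms at the transition state.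

The forecaster reasoned that the hydroxy group on N8 would push lone-pair density onto that nitrogen and make cleaving N8-C7 cheaper. It reasoned that the pi system at C7 could overlap with N8 and O9 at once, and that this help would keep the barrier below what a saturated carbon would need. Even so, the forecaster judged a four-membered cyclic migration to be costly.

For the look of the saddle point, the forecaster argued that a strong nitrogen-nitrogen double bond and a stronger carbon-oxygen bond should make the step clearly downhill. That pull should shift the saddle point toward the reactant side. A four-membered shift should also need both partial bonds well developed there. The forecaster concluded that the transition state would be central, roughly midway between reactant and product. The forecaster expected both bonds at C7 to be stretched at that point, with the breaking N8-C7 slightly shorter than the forming C7-O9.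

Now the climb. Unless something else is named, an energy here is an electronic energy at M06-2X/def2-TZVP on geometries from B3LYP-D3(BJ)/def2-SVP in the gas phase, and a barrier is counted from the minimum at the reactant end of the path.

The calculation gives a 49.3 kcal/mol barrier in electronic energy above the minimum at the reactant end of the path at M06-2X/def2-TZVP//B3LYP-D3(BJ)/def2-SVP in the gas phase. The blind forecast of 33.0 kcal/mol for the barrier in electronic energy above the minimum at the reactant end of the path at M06-2X/def2-TZVP//B3LYP-D3(BJ)/def2-SVP in the gas phase came out 16.3 kcal/mol too low.

Across the whole step there is a reaction energy of -6.3 kcal/mol in electronic energy between the minima at the two ends of the path at M06-2X/def2-TZVP//B3LYP-D3(BJ)/def2-SVP in the gas phase. The path has a single stage.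

Next, the geometry around C7. For the breaking bond the optimised structures have N8-C7 measuring 1.41 Å at the reactant end of the path and N8-C7 measuring 1.92 Å at the transition state. The forecast of 1.90 Å for N8-C7 came out 0.02 Å too short, which counts as a hit.

On the forming side the path holds C7-O9 measuring 1.41 Å at the product end of the path and C7-O9 measuring 1.98 Å at the transition state. The forecast of 2.00 Å for C7-O9 came out 0.02 Å too long, which counts as a hit.

Lengths alone leave the electrons out, so bond orders and charges come in here. Charges are IAO charges and bond orders are Wiberg bond orders in the IAO basis, at B3LYP-D3(BJ)/def2-SVP.

The two bonds at C7 show a C7-O9 bond order of 0.40 at the transition state and an N8-C7 bond order of 0.44. The two bonds whose order shifts stand at an N8-N3 bond order of 1.61 and an N3-O9 bond order of 1.31.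

Charges, atom by atom. The carbon that moves appears as C7 with a charge of 0.09 e at the reactant end of the path, then C7 with a charge of 0.18 e at the transition state. The nitrogen it leaves shows up as N8 with a charge of 0.17 e at the reactant end of the path, then N8 with a charge of 0.07 e at the transition state. The oxygen it reaches is there as O9 with a charge of -0.35 e at the reactant end of the path, then O9 with a charge of -0.33 e at the transition state.

Last question: how far have the bonds come? C7-O9 stands at 42% of its change in bond order, and N8-C7 stands at 58% of its change in bond order. At the transition state, N8-C7 is further along than C7-O9. The two forming and breaking bonds have made 50% of their change in bond order on average at the transition state.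

As for the place of the saddle point on the path, the blind forecast that the transition state would be central holds: the transition state is central.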